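The groups on the reacting atoms can be read directly from the reaction as drawn: `[CH:1](=[CH:3]\C(=O)O)/C1C(O/C(=C\CC)C=1)=O.[CH:7]1=[CH:8]C[CH:6]=[CH:5]1.FC(c1cc(C(F)(F)F)cc(c1)NC(=S)NC1CCCCC1)(F)F>>OC(=O)[C@@H:3]1[C@@H:1](C2C(O/C(=C\CC)C=2)=O)[C@@H:6]2C[C@H:8]1[CH:7]=[CH:5]2.c1c(C(F)(F)F)cc(C(F)(F)F)cc1NC(=S)NC1CCCCC1`. As drawn, the step is a Diels-Alder reaction of an unsaturated carbonyl compound with a thiourea beside it. In the substrate, C3 carries a carboxylic acid group, and C1 is bonded to a ring carbon of the lactone. That ring carbon also carries the lactone carbonyl group as a neighbour. The lactone ring has five members, and a propylidene group sits on it. In the cyclopentadiene, C6 and C8 are each bonded to the ring methylene group, and C5 and C7 lie between them. The aryl cyclohexyl thiourea stands on both sides of the arrow, and none of its bonds forms or breaks as drawn.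

From reactants to product, C1-C6 forms and C3-C8 forms. C1-C3, C6-C5 and C7-C8 each drop to a single bond, and C5-C7 turns into a double bond. C1 and C3 carry different groups, and C6 and C8 are alike in their immediate surroundings. Are the two new bonds alike at the transition state, or does the difference between C1 and C3 appear there? The origin of energies and geometries is the neural network potential OrbMol v2. The potential was trained to match ωB97M-V with def2-TZVPD. A small network trained on related steps at the potential's target DFT level corrected geometries and energies alike.

C1-C6 at the saddle, 2.12 Å, is shorter than C3-C8, 2.33 Å. Set beside these stand C1-C6 at 1.57 Å at the product end of the path and C3-C8 at 1.57 Å at the product end. How much bonding do those distances carry, and how have the drawn double bonds changed? GFN2-xTB yielded the Wiberg bond orders. The new bonds show a bond order of 0.35 for C1-C6 in the transition state and a bond order of 0.25 for C3-C8. The reacting double bond of the substrate shows a bond order of 1.40 for C1-C3. Within the cyclopentadiene come a bond order of 1.43 for C6-C5, a bond order of 1.40 for C5-C7 and a bond order of 1.49 for C7-C8.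

That leaves the energies: how high does the barrier lie, and where does the step end? Counting starts at the minimum on the reactant side, with gas-phase electronic energy; at the start of the path the molecules lie together as one complex. The computation shows an activation barrier of 16.4 kcal/mol. For the step as a whole, the computed result is an energy change of -23.6 kcal/mol, between the two end minima, where the products remain together as one complex. The barrier starts from one conformer and arrangement of the partners, and a lower one may exist. The drawing leaves out a hydrogen bond from a hydrogen on nitrogen of the aryl cyclohexyl thiourea to a carbonyl oxygen (two bonds from C3), present at the saddle point and at the end. The carbonyl group on the alkene lies away from the diene (exo), and the other approach is not told here.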